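Look at the ring in `O=[C:6]1[O:3][CH:9](O)[CH2:5]1` and note what each corner carries. Four atoms make it up: C6, O3, C9 and C5. C6 bears the carbonyl oxygen outside the ring. C9 bears a hydroxyl group and one hydrogen. C5 is a plain methylene corner, joined to C6 on one side and to C9 on the other. The products are `[CH2:5]=[CH:9]O` and `O=[C:6]=[O:3]`. To get there, C5-C6 breaks and C9-O3 breaks. C9-C5 rises to a double bond, and C6-O3 rises to a double bond. The four reacting atoms are the ring itself, so the ring comes apart across two opposite edges.

What would you say with the drawings alone? A forecaster who saw only the structures expected a single transition state with no intermediate between ring and fragments. The forecaster reasoned that C9-O3 is the weaker and more polar of the two breaking bonds. It reasoned that the hydroxyl lone pair on C9 could support positive character there as O3 leaves, and that O3 would join a carboxylate-like unit on C6 able to carry negative charge. The oxygen end was therefore expected to let go ahead of the carbon end. The forecaster thought the donor on C9 should bring the barrier down, while the loss of a strong carbon-oxygen bond and the straightening at C6 should keep it up. The forecaster judged that the transition state would sit in the middle of the path, because one bond would be stretched there while the other would still be largely intact. It also expected a smooth descent on the product side.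

Now walk the path. Two conventions come before anything else: bond orders are Wiberg bond orders in the IAO basis, and what follows is electronic energy at B3LYP-D3(BJ)/def2-SVP in the gas phase wherever nothing else is named, with each barrier counted from the minimum at the reactant end of the path.

Where do the two ring bonds stand near the start of the stretch? The calculation finds that at 5% of the stretch of the path in which the bonds change the electronic energy at B3LYP-D3(BJ)/def2-SVP in the gas phase is 6.2 kcal/mol above the minimum at the reactant end of the path, with C5-C6 at 1.52 Å (bond order 0.93), C9-O3 at 1.66 Å (0.74).

How high is the top? The calculation gives a barrier of 28.3 kcal/mol in electronic energy above the minimum at the reactant end of the path at B3LYP-D3(BJ)/def2-SVP in the gas phase. On the same geometry it gives a barrier of 33.1 kcal/mol in electronic energy above the minimum at the reactant end of the path at ωB97M-V/def2-TZVP//B3LYP-D3(BJ)/def2-SVP in the gas phase. On the height, the blind forecast of 36.0 kcal/mol for the barrier in electronic energy above the minimum at the reactant end of the path at B3LYP-D3(BJ)/def2-SVP in the gas phase came out 7.7 kcal/mol too high.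

And where on the path does that top lie? By the calculation, the transition state lies at 54% of the stretch of the path in which the bonds change. On its position, the blind forecast that the transition state would be central holds: judged by how far the bond changes have come, the transition state is central.

Now look beyond the top, at what is left of each ring bond. The calculation finds that at 74% of the stretch of the path in which the bonds change the electronic energy at B3LYP-D3(BJ)/def2-SVP in the gas phase is 19.6 kcal/mol above the minimum at the reactant end of the path, with C5-C6 at 1.97 Å (bond order 0.30), C9-O3 at 2.37 Å (0.03).

Do the two bonds go as a pair? By the calculation, C9-O3 is half changed at 36% of the stretch of the path in which the bonds change, and C5-C6 is half changed at 62% of that stretch. On the sequence, the blind forecast that C9-O3 would change before C5-C6 along the path holds: along the path C5-C6 lags behind C9-O3.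

One question remains: does the path pause anywhere between ring and fragments? On the shape of the path, the forecast that the path would run in one stage holds: the path runs in one stage.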